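In `CC[S@:6](=O)[O:2][CH2:8][C:1]#[C:9]c1cccc(C#N)c1>>CC[S:6](=O)(=[O:2])[C:9](c1cccc(C#N)c1)=[C:1]=[CH2:8]` the bonds to account for are C9-S6, which forms, and C8-O2, which breaks. The step drawn here, read from left to right, is a [2,3] rearrangement of a propargyl sulfinate to an allenyl sulfone. A sceptic reads both sides atom by atom. On the left, O2 joins S6 to the methylene carbon C8; C1 stands on C8 and shares the triple bond with C9, and C9 carries the aryl ring with its cyano group. On the right, S6 stands on C9, and C8 is a methylene end. C1-C8 rises to a double bond, O2-S6 rises to a double bond and C1-C9 drops from a triple to a double bond. At the saddle point the reacting atoms form a ring of five atoms.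

That saddle point and the minima on both sides were optimised at B3LYP-D3(BJ)/def2-SVP; each further level below is a single point on those structures. Two things have to be known. How high is the saddle point above the reactant, and on which side of the reactant does the product lie? A third question comes straight behind them: how far do those two numbers differ from level to level?

The setting, unless another is named: electronic energy, B3LYP-D3(BJ)/def2-SVP, the gas phase, with a barrier measured from the reactant at its lowest located minimum. The step starts out with a barrier of 33.0 kcal/mol in electronic energy above the reactant at its lowest located minimum at B3LYP-D3(BJ)/def2-SVP in the gas phase. Its two ends are separated by a reaction energy that comes to 1.0 kcal/mol in electronic energy between the reactant and the product, each at its lowest located minimum at B3LYP-D3(BJ)/def2-SVP in the gas phase.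

Nothing is settled by one level, so take the next name on the list of functionals, on the basis set already in use: what does B3LYP/def2-SVP give? The step carries a barrier of 35.8 kcal/mol in electronic energy above the reactant at its lowest located minimum at B3LYP/def2-SVP//B3LYP-D3(BJ)/def2-SVP in the gas phase. The two minima yield a reaction energy that comes to 4.8 kcal/mol in electronic energy between the reactant and the product, each at its lowest located minimum at B3LYP/def2-SVP//B3LYP-D3(BJ)/def2-SVP in the gas phase. Going from B3LYP-D3(BJ)/def2-SVP to B3LYP/def2-SVP//B3LYP-D3(BJ)/def2-SVP, in electronic energy in the gas phase, raises the barrier, counted from the reactant at its lowest located minimum, by 2.8 kcal/mol.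

Now both the functional and the basis set change: what does M06-2X/6-311+G(d,p) say of the same structures? The saddle point now stands at a barrier of 35.7 kcal/mol in electronic energy above the reactant at its lowest located minimum at M06-2X/6-311+G(d,p)//B3LYP-D3(BJ)/def2-SVP in the gas phase. The two ends come out with a reaction energy that comes to 2.0 kcal/mol in electronic energy between the reactant and the product, each at its lowest located minimum at M06-2X/6-311+G(d,p)//B3LYP-D3(BJ)/def2-SVP in the gas phase. Going from B3LYP-D3(BJ)/def2-SVP to M06-2X/6-311+G(d,p)//B3LYP-D3(BJ)/def2-SVP, in electronic energy in the gas phase, raises the barrier, counted from the reactant at its lowest located minimum, by 2.7 kcal/mol.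

Keep that basis set and change the functional: what of ωB97X-D/6-311+G(d,p), and on which side of the reactant is the product placed now? The step carries a barrier of 34.3 kcal/mol in electronic energy above the reactant at its lowest located minimum at ωB97X-D/6-311+G(d,p)//B3LYP-D3(BJ)/def2-SVP in the gas phase. Its two ends are separated by a reaction energy that comes to -1.8 kcal/mol in electronic energy between the reactant and the product, each at its lowest located minimum at ωB97X-D/6-311+G(d,p)//B3LYP-D3(BJ)/def2-SVP in the gas phase. Going from B3LYP-D3(BJ)/def2-SVP to ωB97X-D/6-311+G(d,p)//B3LYP-D3(BJ)/def2-SVP, in electronic energy in the gas phase, raises the barrier, counted from the reactant at its lowest located minimum, by 1.3 kcal/mol.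

One check remains, with that functional held and the basis set changed: what do the two numbers come to at ωB97X-D/def2-TZVP? The saddle point stands at a barrier of 28.7 kcal/mol in electronic energy above the reactant at its lowest located minimum at ωB97X-D/def2-TZVP//B3LYP-D3(BJ)/def2-SVP in the gas phase. The two minima yield a reaction energy that comes to -12.9 kcal/mol in electronic energy between the reactant and the product, each at its lowest located minimum at ωB97X-D/def2-TZVP//B3LYP-D3(BJ)/def2-SVP in the gas phase. Going from B3LYP-D3(BJ)/def2-SVP to ωB97X-D/def2-TZVP//B3LYP-D3(BJ)/def2-SVP, in electronic energy in the gas phase, lowers the barrier, counted from the reactant at its lowest located minimum, by 4.3 kcal/mol.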